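`Cl/[C:5](=[CH:6]\CCCC[CH:1]=[CH2:4])[CH:3]=[CH2:8]`

The forecaster thought of one chain with two reacting parts at its ends: a chlorinated diene over C6, C5, C3 and C8, and a terminal alkene over C1 and C4. The step as drawn is `Cl/[C:5](=[CH:6]\CCCC[CH:1]=[CH2:4])[CH:3]=[CH2:8]>>Cl[C:5]1=[CH:3][CH2:8][CH2:4][C@@H:1]2CCCC[C@@H:6]21`. As drawn, from left to right, this step is an intramolecular Diels-Alder reaction.

Which atoms are involved, and what has to change? In the reactant `[CH2:4]=[CH:1]CCCC/[CH:6]=[C:5](\Cl)[CH:3]=[CH2:8]` a chain of four methylene carbons joins C6 to C1. The chlorine stands on C5, an inner carbon of the diene, and C3 next to it carries one hydrogen. C8 and C4 are the two methylene ends. Two bonds form, C6-C1 and C8-C4. C5-C3 rises to a double bond, while C6-C5, C3-C8 and C1-C4 each drop to a single bond. One new ring runs through C6, C5, C3, C8, C4 and C1, and a second runs through C6, the four chain carbons and C1. The product `ClC1=CCC[C@@H]2CCCC[C@H]12` has two six-membered rings that share one bond, and the chlorine stays on the ring alkene. The path treated here is the cis one.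

How high should the barrier be? The forecaster reasoned that neither partner carried a strong donor or acceptor. It expected little polarization to push the reaction. The forecaster thought that the chloro group on C5 would have a small effect on the barrier, since its withdrawal by induction and its donation by conjugation should both be weak. The forecaster judged that an intramolecular reaction would pay a moderated entropy cost, but it also thought that the tether would have to fold. The forecaster concluded that the barrier would be what an unactivated triene should need.

How long should the forming bonds be at the saddle point, and how should that point look? The forecaster reasoned that C6-C1 would be the further along because the tether held both its carbons and its terminus was the more substituted. It expected C8-C4 to trail as the bond between the two terminal carbons. The forecaster pictured a central transition state with the diene and the alkene only partly pyramidalized.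

Now the energy of the step. The level is PBE0-D3(BJ)/def2-SVP//B3LYP-D3(BJ)/def2-SVP in the gas phase, the energies are given in free energy (harmonic, 1 M) and a barrier is counted from the reactant at its lowest located minimum, unless something else is named. Over the whole step the calculation gives a reaction energy of -43.1 kcal/mol in free energy (harmonic, 1 M) between the reactant and the product, each at its lowest located minimum at PBE0-D3(BJ)/def2-SVP//B3LYP-D3(BJ)/def2-SVP in the gas phase. On the way from reactant to product the path crosses a 24.0 kcal/mol barrier in free energy (harmonic, 1 M) above the reactant at its lowest located minimum at PBE0-D3(BJ)/def2-SVP//B3LYP-D3(BJ)/def2-SVP in the gas phase. The blind forecast of 28.5 kcal/mol for the barrier in free energy (harmonic, 1 M) above the reactant at its lowest located minimum at PBE0-D3(BJ)/def2-SVP//B3LYP-D3(BJ)/def2-SVP in the gas phase proved 4.5 kcal/mol too high.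

What are the distances at the saddle point? The optimised structure has C6-C1 at 2.34 Å at the transition state, against C6-C1 at 1.56 Å at the product end of the path. The blind forecast of 2.22 Å for C6-C1 at the transition state proved 0.12 Å too short, which counts as a hit. Next in the same structure stands C8-C4 at 2.23 Å, against C8-C4 at 1.54 Å at the product end of the path. The blind forecast of 2.33 Å for C8-C4 at the transition state proved 0.10 Å too long, which counts as a hit. C6-C1 at the transition state, 2.34 Å, is longer than C8-C4, 2.23 Å. The blind forecast that C6-C1 would be the further along and C8-C4 would trail does not hold.

How much bonding has built up there? By bond order is meant the Wiberg bond order in the IAO basis, by charge the IAO charge, at B3LYP-D3(BJ)/def2-SVP. In the new bonds the calculation finds a bond order of 0.30 for C6-C1 at the transition state and a bond order of 0.36 for C8-C4. C6-C1 has made 31% of its change in bond order, and C8-C4 has made 36% of its change in bond order. The two forming bonds have made 34% of their change in bond order on average.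

What of the bonds that were there at the start? Along the diene unit stand a bond order of 1.33 for C5-C3 at the transition state, a bond order of 1.49 for C6-C5 and a bond order of 1.53 for C3-C8. The alkene unit shows a bond order of 1.55 for C1-C4.

Where on the path, then, does the saddle point stand? Along the path the bonds change in one stage. The blind forecast that the transition state would be central does not hold: the saddle point is early. For steps of this kind the more reliable ωB97M-V/def2-TZVP puts the barrier about 7 kcal/mol higher than PBE0-D3(BJ)/def2-SVP does. For steps of this kind ωB97M-V/def2-TZVP puts the reaction energy about 7 kcal/mol higher than PBE0-D3(BJ)/def2-SVP does, which would make it about -36 kcal/mol in free energy for this step.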